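One group should move: that was the forecaster's first thought on seeing the two structures. Look at what it saw, because you are going to reason from the same drawing: `COc1cccc([C:7](=[O:6])[CH2:2][SiH:1](C)C)c1>>COc1cccc([C:7]([O:6][SiH:1](C)C)=[CH2:2])c1`. As drawn, from left to right, this step is a 1,3-shift of a silyl group from carbon to oxygen. Now read the drawing with care. On the left, Si1 is bonded to the methylene carbon C2, and C2 is bonded to the carbonyl carbon C7. That carbon also carries O6 and an aromatic ring with a methoxy group in the meta position. Silicon brings two methyl groups and one hydrogen along with it. On the right, Si1 is bonded to O6, and C2 is the end of a new carbon-carbon double bond. So Si1-O6 forms and Si1-C2 breaks in the same step, while C2-C7 rises to a double bond and C7-O6 drops to a single bond.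

What route would you draw for that? The forecaster reasoned that the step must pass through a transition state with Si1, C2, C7 and O6 all bonded at once. Silicon was thought to become five-coordinate in passing. The forecaster judged that silicon tolerates such an arrangement well and that the carbonyl oxygen is a good nucleophile toward silicon. The forecaster concluded that the migration would be feasible but not fast. The hydrogen on Si1 should make the silicon more accessible and should lower the barrier somewhat.

And where on the path would the transition state stand? The exchange of a silicon-carbon bond for a stronger silicon-oxygen bond should make the step clearly exothermic, and that should nudge the transition state toward the reactant side. The forecaster argued that the geometry forces both silicon bonds to stretch at once, and it concluded that the transition state would sit near the middle. For Si1-C2 the forecaster expected a clear stretch from the normal single-bond value, and for Si1-O6 it expected a distance still longer than a normal single bond.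

Now turn to the calculation. Unless something else is named, an energy here is an electronic energy at ωB97M-V/def2-TZVP on geometries from B3LYP-D3(BJ)/def2-SVP in the gas phase, and a barrier is counted from the reactant at its lowest located minimum. Begin with the balance between the two sides, which is a reaction energy in electronic energy between the separate, relaxed molecules of the two sides at ωB97M-V/def2-TZVP//B3LYP-D3(BJ)/def2-SVP in the gas phase that comes to -7.6 kcal/mol. How high is the pass between them? The calculation arrives at a 28.9 kcal/mol barrier in electronic energy above the reactant at its lowest located minimum at ωB97M-V/def2-TZVP//B3LYP-D3(BJ)/def2-SVP in the gas phase. The blind forecast of 27.0 kcal/mol for the barrier in electronic energy above the reactant at its lowest located minimum at ωB97M-V/def2-TZVP//B3LYP-D3(BJ)/def2-SVP in the gas phase lies 1.9 kcal/mol under the calculated value and counts as a hit. Is there any stop along the way? The path runs in one stage.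

What do the silicon bonds look like? Take the bond that breaks, where the optimised structures have an Si1-C2 distance of 1.92 Å at the reactant end of the path and an Si1-C2 distance of 2.28 Å at the transition state. The forecast of 2.25 Å for Si1-C2 is 0.03 Å shorter than the calculated value and counts as a hit. On the oxygen side, you find an Si1-O6 distance of 1.69 Å at the product end of the path and an Si1-O6 distance of 1.95 Å at the transition state. The forecast of 2.05 Å for Si1-O6 is 0.10 Å longer than the calculated value and counts as a hit.

Next, look at the electrons. The bond orders are of Wiberg's kind, in the IAO basis and the charges are IAO charges, at B3LYP-D3(BJ)/def2-SVP. Silicon carries 0.97 e on Si1 at the reactant end of the path and 1.07 e on Si1 at the transition state. The oxygen atom carries -0.43 e on O6 at the reactant end of the path and -0.53 e on O6 at the transition state. The methylene carbon carries -0.56 e on C2 at the reactant end of the path and -0.52 e on C2 at the transition state.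

How far have the bonds come? Around silicon you can read an Si1-O6 bond order of 0.41 and an Si1-C2 bond order of 0.38. Around C7 you can read a C2-C7 bond order of 1.37 and a C7-O6 bond order of 1.32. Si1-O6 stands at 53% of its change in bond order. Si1-C2 stands at 55% of its change in bond order. The two forming and breaking bonds have made 54% of their change in bond order on average. So where on the path does this saddle point stand? The blind forecast that the transition state would be central holds: the transition state is central.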